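`c1c2c(c3c(o2)c2c([c:6]c3)N(C[CH:8]=[CH2:1])C(=O)/C2=N\Nc2ccncc2)ccc1`

At the saddle point of this step, how far apart are C1 and C6, and what does getting there cost? The step as drawn: `c1c2c(c3c(o2)c2c([c:6]c3)N(C[CH:8]=[CH2:1])C(=O)/C2=N\Nc2ccncc2)ccc1>>n1ccc(N/N=C2/c3c4N(C[CH:8][CH2:1][c:6]4cc4c3oc3ccccc34)C2=O)cc1`. Which groups sit on the reacting atoms? On the left, C6 is the radical carbon of the fused ring system. One neighbour of C6 is the ring carbon bearing the ring nitrogen next to the carbonyl group, and its other neighbour carries a hydrogen. That nitrogen holds the allyl group, with C8 as the inner alkene carbon and C1 as the terminal methylene. C8 carries one hydrogen and the methylene group bonded to the nitrogen. On the right, C1-C6 is a new bond, C1-C8 falls to a single bond, and the unpaired electron sits on C8. As drawn, the step is a six-membered ring closure by an aryl radical on an allyl group.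

How long is the forming bond at the saddle point, and how much has the alkene bond stretched there? The calculation gives C1-C6 at 2.33 Å at the saddle point, with a C1-C8 length of 1.35 Å at the saddle point. For comparison, the drawn alkene bond has a C1-C8 length of 1.32 Å at the reactant end. The closed ring has C1-C6 of length 1.51 Å at the path's product end and C1-C8 measuring 1.49 Å at the path's product end.

Now the energies: the measure is gas-phase free energy (298 K, 1 atm, Grimme's treatment of low modes), from the reactant-side minimum. OrbMol v2 (a neural network potential) supplied energies and geometries. What does it cost to reach the saddle point? The computed answer is a barrier of 5.8 kcal/mol. Where does the step finish? It comes out with a reaction energy of -36.7 kcal/mol, between the path's two minima. The path was followed from one initial conformer. The potential imitates ωB97M-V in def2-TZVPD.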